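`C[C:6]1=[CH:4][CH2:8][S:3](=O)(=O)[CH2:2][CH:9]=[C:10]1c1ccccc1Cl>>C/[C:6]([CH:4]=[CH2:8])=[C:10](\c1ccccc1Cl)[CH:9]=[CH2:2].O=[S:3]=O`

`C[C:6]1=[CH:4][CH2:8][S:3](=O)(=O)[CH2:2][CH:9]=[C:10]1C(F)F>>C/[C:6]([CH:4]=[CH2:8])=[C:10](\C(F)F)[CH:9]=[CH2:2].O=[S:3]=O`

One class holds both reactions shown: taken from left to right as drawn, either one is a cheletropic loss of sulfur dioxide from a 2,7-dihydrothiepine 1,1-dioxide to a hexa-1,3,5-triene whose middle double bond is cis along the chain.

One thing separates the two drawings: the group on C10, a chlorine-bearing benzene ring in the 2-chlorophenyl member and a carbon with two fluorines and one hydrogen in the difluoromethyl member. The left-hand side of each reaction holds one molecule, a seven-membered ring with a sulfur atom in it, and that sulfur carries two oxygens. The right-hand side holds two molecules: an open-chain triene and sulfur dioxide. The changes are the same in both members. The C8-S3 and C2-S3 bonds are lost, the ring is open, and S3 stands on the right with its two oxygens alone. C8 and C2, each bonded to sulfur on the left, are the two ends of the triene on the right. C8-C4, C6-C10 and C9-C2 each rise to a double bond. C4-C6 and C10-C9 each drop to a single bond. The changed group is attached to C10 on both sides, directly on an atom whose bonds change. On the left, C10 has its double bond to C9 and a single bond to C6; on the right, it has its double bond to C6 and a single bond to C9. There the group sits on the middle double bond of the triene. C2, which loses its bond to S3, is separated from C10 by C9 alone.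

What is compared throughout is the electronic reaction energy at B3LYP-D3(BJ)/def2-SVP; reaction energies are ranked with their signs, the more negative being the lower, and not ranked at 1.0 kcal/mol or less apart; reactants and products keep their gas-phase structures, and the solvent model is applied to these in a single-point calculation; either member's reaction energy is a difference between the separate, relaxed molecules of the two sides: right-hand side less left-hand side.

In the gas phase, 15.8 kcal/mol is computed as the reaction energy of the 2-chlorophenyl member, 18.0 kcal/mol as that of the difluoromethyl member; the 2-chlorophenyl member's reaction energy is the lower of the two, by 2.2 kcal/mol.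

In a conductor-like polarizable continuum model of acetonitrile the 2-chlorophenyl member shows a reaction energy of 18.6 kcal/mol, the difluoromethyl member one of 20.9 kcal/mol; the 2-chlorophenyl member's reaction energy is the lower of the two, by 2.3 kcal/mol.

The difference, the difluoromethyl member's reaction energy less the 2-chlorophenyl member's, is what a formal exchange would cost or give: the difluoromethyl member's reaction forwards together with the 2-chlorophenyl member's backwards.

The shifts from the gas phase to the conductor-like model of acetonitrile are +2.8 kcal/mol (the 2-chlorophenyl member) and +2.9 kcal/mol (the difluoromethyl member); the difference was +2.2 kcal/mol and becomes +2.3 kcal/mol: a change of 0.1 kcal/mol.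

For this class the count runs over 128 pairs, which draw on 92 reactions: a pair's difference changes by a median of 0.4 kcal/mol, against 3.0 kcal/mol for a reaction energy alone, both as sizes; in eight pairs out of ten the change is 0.7 kcal/mol or less; ranking is possible in the gas phase for 82 pairs: in the conductor-like model of acetonitrile the ranking comes out the same in 70, opposite in none, too close to call in 12; this pair is part of that count.

Looking ahead to the next pair of this class, carry the difference in the gas phase over unchanged; eight times out of ten the difference in the conductor-like model of acetonitrile lies within 0.7 kcal/mol of that; of the 82 ranked pairs the ranking survives in 70; the 0.4 kcal/mol of a difference compares with 3.0 kcal/mol for a reaction energy on its own: at least double; agreement between the two settings is counted; the accuracy of the continuum model is a separate matter.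

The rule, applied to this pair, misses by 0.1 kcal/mol, within the 0.7 kcal/mol allowed; the 2-chlorophenyl member stays the lower member, in the gas phase and in the conductor-like model of acetonitrile.

How often such an estimate holds was counted on some computed cases of the class; for further cases it may hold less often.

With the geometries unchanged, a better level, ωB97M-V/def2-TZVP, gives gas-phase reaction energies of +23.3 kcal/mol for the 2-chlorophenyl member and +26.3 kcal/mol for the difluoromethyl member.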